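What can be said before any energy is known? Only what the drawing holds. The formyl member is drawn as `O=C[C:9]([CH:1]=[CH2:7])=[CH2:6].Fc1cccc(C[CH:8]=[O:4])c1>>O=C[C:9]1=[CH:1][CH2:7][O:4][C@H:8](Cc2cccc(F)c2)[CH2:6]1`. One partner is the aldehyde `[O:4]=[CH:8]Cc1cccc(F)c1`. Its carbonyl carbon C8 carries a hydrogen and a methylene group that leads to a fluorinated benzene ring, and its oxygen O4 is bonded to C8 alone. The other partner is the diene `[CH2:7]=[CH:1][C:9](=[CH2:6])C=O`, whose four chain carbons run C6, C9, C1, C7. C6 and C7 are methylene ends and bear no group. C1 bears one hydrogen. The formyl group sits on C9, an inner carbon of the diene, directly bonded to C6.

What must happen to these atoms? Two bonds form, C6-C8 and C7-O4, and a six-membered ring closes through O4, C8, C6, C9, C1 and C7, giving the product `O=C[C:9]1=[CH:1][CH2:7][O:4][C@H:8](Cc2cccc(F)c2)[CH2:6]1`. C8-O4, C6-C9 and C1-C7 each drop to a single bond, and C9-C1 rises to a double bond.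

What differs along the series? The aldehyde stays the same in all five, and the one change is the group on C9. Beside the formyl diene stand `[CH2:7]=[CH:1][C:9](=[CH2:6])C` with a methyl group, `[CH2:7]=[CH:1][C:9](=[CH2:6])C(F)(F)F` with a trifluoromethyl group, `[CH2:7]=[CH:1][C:9](=[CH2:6])F` with a fluoro group and `[CH2:7]=[CH:1][C:9](=[CH2:6])Br` with a bromo group. Three members attach the varied group through a carbon atom: formyl, methyl and trifluoromethyl. Of these three, the formyl group alone has a double bond of its own, to oxygen. The fluoro and bromo members put a halogen directly on C9. In all five the group stands on an atom that forms neither new bond, next to C6 and two bonds from C7.

Can the structures alone rank the barriers? The forecaster reasoned that the barrier should fall as the diene grew richer in electrons. The forecaster argued that density would flow toward O4 and that positive character would build up on C9. A group able to support that character should lower the barrier, and a group that draws density away should raise it. The forecaster expected that methyl would donate and give the lowest barrier of the five. Bromo should come next, and fluoro should stand behind it. The forecaster thought that both halogens would withdraw inductively and donate a lone pair, with bromine the gentler withdrawer. The forecaster judged that formyl would pull density out of the diene and be clearly slower than the halogens. Trifluoromethyl should give the highest barrier of all, with strong withdrawal at C9 and nothing given back.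

Before any barrier can be compared, the terms must be fixed. Energies are given in electronic energy at ωB97M-V/def2-TZVP//B3LYP-D3(BJ)/def2-SVP in the gas phase and a barrier is counted from the separated molecules, unless something else is named. The blind forecast that the barriers would rise in the order the methyl member, the bromo member, the fluoro member, the formyl member and the trifluoromethyl member does not hold: in rising order of the barrier in electronic energy above the separated molecules at ωB97M-V/def2-TZVP//B3LYP-D3(BJ)/def2-SVP in the gas phase: the formyl member, 22.0 kcal/mol, and the fluoro member, 22.4 kcal/mol, about the same; the trifluoromethyl member, 23.7 kcal/mol, and the bromo member, 24.1 kcal/mol, and the methyl member, 24.6 kcal/mol, about the same. How wide is the whole spread? It comes to a range of 2.6 kcal/mol between the lowest and the highest value of the barrier in electronic energy above the separated molecules at ωB97M-V/def2-TZVP//B3LYP-D3(BJ)/def2-SVP in the gas phase in the series. Beside it belongs a range of 3.8 kcal/mol between the lowest and the highest value of the barrier in electronic energy above the separated molecules at B3LYP-D3(BJ)/def2-SVP in the gas phase in the series.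

What else differs from member to member? One candidate has to be tested before it is trusted, and that is the energy of the whole reaction. For a start, the formyl diene gives a reaction energy for the formyl member of -33.0 kcal/mol in electronic energy between the separate, relaxed molecules of the two sides at ωB97M-V/def2-TZVP//B3LYP-D3(BJ)/def2-SVP in the gas phase. The methyl diene gives a reaction energy for the methyl member of -29.2 kcal/mol in electronic energy between the separate, relaxed molecules of the two sides at ωB97M-V/def2-TZVP//B3LYP-D3(BJ)/def2-SVP in the gas phase. Next stands a reaction energy for the trifluoromethyl member of -32.1 kcal/mol in electronic energy between the separate, relaxed molecules of the two sides at ωB97M-V/def2-TZVP//B3LYP-D3(BJ)/def2-SVP in the gas phase. The fluoro diene brings a reaction energy for the fluoro member of -28.6 kcal/mol in electronic energy between the separate, relaxed molecules of the two sides at ωB97M-V/def2-TZVP//B3LYP-D3(BJ)/def2-SVP in the gas phase. And the bromo diene has a reaction energy for the bromo member of -30.1 kcal/mol in electronic energy between the separate, relaxed molecules of the two sides at ωB97M-V/def2-TZVP//B3LYP-D3(BJ)/def2-SVP in the gas phase. Does the reaction energy go along with the barrier here?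

Among the five members, in two of the four pairs that differ in both, the lower barrier in electronic energy above the separated molecules at ωB97M-V/def2-TZVP//B3LYP-D3(BJ)/def2-SVP in the gas phase goes with the lower reaction energy between the separate, relaxed molecules of the two sides, in the other two with the higher: the two do not go one way together; in two further pairs the barrier differs though the reaction energy does not.

How far have the forming bonds come at the saddle point? Bond orders are Wiberg bond orders in the IAO basis, at B3LYP-D3(BJ)/def2-SVP. With that meaning fixed, the two forming bonds have made 41% of their change in bond order on average at the transition state of the formyl member, and the two forming bonds have made 42% of their change in bond order on average at the transition state of the fluoro member. The two forming bonds have made 41% of their change in bond order on average at the transition state of the trifluoromethyl member. The transition state is central in all five members.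

An average can hide a difference between the two bonds, and that has to be checked separately. How evenly do they change? In rising order of the synchronicity at the transition state: the formyl member, 0.82, and the methyl member, 0.82, and the bromo member, 0.84, and the fluoro member, 0.86, about the same; the trifluoromethyl member, 0.94. One member allows a statement on the two bonds taken singly. At the transition state of the formyl member, C6-C8 is further along than C7-O4.

What do the distances themselves look like? The optimised structures have 2.01 Å for C6-C8 and 2.09 Å for C7-O4 at the transition state of the formyl member, 2.03 Å for C6-C8 and 2.07 Å for C7-O4 at the transition state of the methyl member and 2.04 Å for C6-C8 and 2.04 Å for C7-O4 at the transition state of the bromo member. The other two have 2.05 Å for C6-C8 and 2.02 Å for C7-O4 at the transition state of the fluoro member and 2.10 Å for C6-C8 and 1.98 Å for C7-O4 at the transition state of the trifluoromethyl member. Does the C7-O4 distance at the transition state go along with the barrier?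

Among the five members, in three of the four pairs that differ in both, the lower barrier in electronic energy above the separated molecules at ωB97M-V/def2-TZVP//B3LYP-D3(BJ)/def2-SVP in the gas phase goes with the longer C7-O4 distance at the transition state, in the other one with the shorter; in two further pairs the barrier differs though that distance does not.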